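`[H]/N=[CH:3]/[N:1](N)[C:4](=C)[NH:9]C`

Which bonds have to be made and broken among N1, C3, C4 and N9 in `[H]/N=[CH:3]/[N:1](N)[C:4](=C)[NH:9]C>>[H]/N=[CH:3]/[NH:9]C.C=[C:4]=[N:1]N`? A carbon-nitrogen bond forms, two carbon-nitrogen bonds break and a carbon-nitrogen single bond becomes a double bond: this pattern the step shares with the other members of its class, steps that start from one molecule, all from a public data set, all recomputed alike. The class takes in which changing bonds share an atom and leaves out all else in a structure; in size the members go up to 10 non-hydrogen atoms.

Look at the one molecule you start from. What stands at its centre? N1, a nitrogen with three neighbours: an amino group, C3 and C4. C3 bears one hydrogen and a double bond to an imine nitrogen, which carries a hydrogen of its own. C4 bears a methylene end through a double bond, and its other substituent is N9. N9 carries one hydrogen and a methyl group.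

What has to happen to these atoms? N9-C3 forms, N1-C3 breaks and N9-C4 breaks. N1-C4 rises to a double bond. At the saddle point N1, C3, N9 and C4 form a ring of four atoms.

What do you get? Two molecules. In one, C3 now bears N9 in place of N1, which gives a carbon with two nitrogens on it. In the other, C4 has a double bond on each side, one to the methylene end and one to N1, and N1 now bears the amino group as its only other substituent.

Geometries from B3LYP-D3(BJ)/def2-SVP; on them electronic energies in the gas phase, barriers from the minimum at the reactant end of the path. At B3LYP-D3(BJ)/def2-SVP this step's barrier is 79.5 kcal/mol, at ωB97M-V/def2-TZVP 73.0 kcal/mol: a move by -6.5 kcal/mol. Eight of ten of the 162 steps of its class computed alike show a move between -2.4 kcal/mol and +4.5 kcal/mol, with a median of +0.1 kcal/mol: this step lies under the lower end of that span. In the median the class hardly moves, by +0.1 kcal/mol: what matters is the allowance; for a next step of this class computed alike, add the class's median to its barrier at B3LYP-D3(BJ)/def2-SVP and allow 4.4 kcal/mol either way for the barrier at ωB97M-V/def2-TZVP: in the class itself that held for eight of ten or more of the steps. For this step the sum of 79.5 kcal/mol and the median is 79.6 kcal/mol; the barrier at ωB97M-V/def2-TZVP is 73.0 kcal/mol, 6.6 kcal/mol away, outside the allowance; without the median the distance is 6.5 kcal/mol; for this one step adding the median widens the miss. The 162 steps counted include this step.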